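How far apart do the barriers of this step lie in two kinds of calculation, and what should I allow on a next step of its kind?

Start with the drawing, where the reactant carries a carbonyl group right beside a carbon bearing two hydroxyl groups: `CC(N)[C:8](=[O:3])[CH:1](O)[OH:4]>>CC(N)[C:8]1([OH:4])[O:3][CH:1]1O`. The bonds that change in this step: two carbon-oxygen bonds form, a carbon-oxygen bond breaks and a carbon-oxygen double bond becomes a single bond; the members of its class, steps that start from one molecule, drawn from two public data sets and recomputed here, share this pattern. The class takes in which changing bonds share an atom and leaves out all else in a structure; in size the members go up to 10 non-hydrogen atoms.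

In the reactant, C8 is the carbonyl carbon, doubly bonded to O3. It carries an aminoethyl group, whose amino group stands on the carbon next to C8, and it is joined to C1. C1 bears one hydrogen, the hydroxyl oxygen O4 and another hydroxyl group that has no label. O4 is the oxygen that changes partner: C1-O4 breaks and C8-O4 forms. C8-O3 drops to a single bond, and C1-O3 forms. At the saddle point the reacting atoms form a ring of four atoms. The product holds a three-membered ring of C1, C8 and O3; C8 bears the hydroxyl group of O4 and the aminoethyl group, and C1 bears its hydrogen and the unlabelled hydroxyl group.

Counted from the minimum at the reactant end of the path: electronic energies, gas phase, geometries from B3LYP-D3(BJ)/def2-SVP throughout. From B3LYP/def2-SVP to B3LYP-D3(BJ)/def2-SVP this step's barrier goes from 62.8 kcal/mol to 63.0 kcal/mol: by +0.2 kcal/mol. That move has a median of -0.2 kcal/mol in its class (72 steps computed alike) and runs from -0.8 kcal/mol to +0.4 kcal/mol in eight of ten: this step lies inside that span. In the median the class hardly moves, by -0.2 kcal/mol: what matters is the allowance; for a next step computed alike expect the barrier at B3LYP-D3(BJ)/def2-SVP within 0.6 kcal/mol of its barrier at B3LYP/def2-SVP plus the class's median: it held in eight of ten or more of these steps. With nothing added this step's barriers at B3LYP/def2-SVP and at B3LYP-D3(BJ)/def2-SVP lie 0.2 kcal/mol apart; adding the median gives 62.6 kcal/mol and leaves 0.4 kcal/mol: within the allowance; on this step the median added makes the miss larger, not smaller. This step is itself among the 72 steps counted.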